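Which bonds have to be made and broken in `CC[S@@:5]([CH2:6][CH3:1])=[N:8]C(=O)C(OC)OC>>[CH2:1]=[CH2:6].CC[S:5][NH:8]C(=O)C(OC)OC`?

H1-N8 forms. H1-C1 breaks. C6-S5 breaks.

The step drawn here, read from left to right, is a syn elimination of a sulfilimine over five centres, the nitrogen taking the beta hydrogen, giving an alkene and a sulfenamide.

What is the reactant? S5 carries two ethyl groups and a double bond to N8. In the reacting ethyl group, C6 is the methylene carbon bound to S5, and C1 is the methyl carbon that holds H1. N8 carries an acyl group, whose carbonyl carbon is bound to a carbon bearing two methoxy groups and one hydrogen.

What does each product look like? C1 and C6 end up in ethene, where C1-C6 rises to a double bond and each carbon bears two hydrogens. H1 passes from C1 to N8. The other product is the sulfenamide, in which S5 keeps one ethyl group and N8 carries the former H1 and the acyl group. The sulfur-nitrogen bond is drawn double in the reactant and single in this product.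

Every structure stays as optimised in the gas phase; a solvent model changes the energy alone; as its zero a barrier has the reactant at its lowest located minimum; barriers are told in electronic energy, at B3LYP-D3(BJ)/def2-SVP.

The barrier of this step is 22.7 kcal/mol in the gas phase, 26.7 kcal/mol in a conductor-like polarizable continuum model of acetonitrile: a change of +4.0 kcal/mol.

Looking at all 75 counted steps of this class, eight of ten shifts lie from +1.2 kcal/mol to +4.6 kcal/mol, around a median of +3.2 kcal/mol; this step belongs to those counted and lies within that span.

Turning to a further step of this class, its barrier in the gas phase plus 3.2 kcal/mol stands for the one in the conductor-like model of acetonitrile, in most cases within 2.0 kcal/mol, the span's greatest distance from the median; the margin is as wide as the shift scatters in the class and says nothing of a model's accuracy; the margin of this class is larger than half of its median shift (2.0 kcal/mol against 3.2 kcal/mol): in eight of ten counted steps the barrier shifts the same way, by +1.2 kcal/mol at one end and +4.6 kcal/mol at the other.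

Carried out on this step, the rule gives 22.7 kcal/mol plus 3.2 kcal/mol, that is 25.9 kcal/mol; in the conductor-like model of acetonitrile the calculation finds 26.7 kcal/mol, so that 0.8 kcal/mol lies between the two, inside the margin; without the 3.2 kcal/mol of the rule the gap is 4.0 kcal/mol.

How often such an estimate holds was counted on some computed cases of the class; for further cases it may hold less often.

B3LYP-D3(BJ)/def2-SVP puts this step's gas-phase barrier too low: on the same geometries ωB97M-V/def2-TZVP gives 34.4 kcal/mol.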